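Given `c1c(Cl)ccc(-c2c(sc3ncn[c:2](c23)[Cl:1])C#N)c1.C[S-:8]>>c1cc(Cl)ccc1-c1c(C#N)sc2ncn[c:2](c21)[S:8]C.[Cl-:1]`, how high does the barrier lie, and how long are the two changing bonds at the transition state?

The forecaster's first thought on seeing the structures was that C2 should be strongly activated. The forecaster reasoned that negative charge arriving in the ring would land on both ring nitrogens, and it expected the cyano group on the fused thiophene to spread that charge further. To the forecaster the whole ring system would be a good electron acceptor.

Now read the drawing with me, one atom at a time. The sulfur S8 of the methanethiolate carries the negative charge, C2 bears Cl1, and the two bonds at stake are C2-S8, which forms, and C2-Cl1, which breaks. As drawn, the step is an attack by an anionic nucleophile on a halogen-bearing aromatic carbon.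

Let us stay with the reasoning a little longer. The forecaster reasoned that a localized thiolate should meet little intrinsic resistance from such a ring. It judged that the chlorophenyl ring beside the reacting carbon should cost only a little, since sulfur would have to approach perpendicular to the ring. The forecaster assumed that the two partners would be bound to each other by electrostatic contacts, and it concluded that a barrier should remain all the same. The forecaster pictured a transition state with C2-S8 somewhat longer than a normal single bond. It expected C2-Cl1 to be moderately stretched from its usual length.

Now to the calculation. OrbMol v2 (a neural network potential) yielded energies and geometries. Values are gas-phase free energy (298 K and 1 atm, low modes after Grimme), counted from the complex of both partners, where nothing else is named.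

The step as a whole carries a -33.1 kcal/mol reaction energy from one end of the path to the other, the products lying together as one complex. How high, then, is the climb? The calculation gives a barrier of 1.6 kcal/mol. The blind forecast of 7.0 kcal/mol for the barrier lies 5.4 kcal/mol over the calculated value. The barrier rests on a single starting conformer.

Next comes the forming bond, in two pictures. The optimised structures have C2-S8 of length 1.75 Å at the end of the path and C2-S8 measuring 2.76 Å at the saddle. The forecast of 2.20 Å for C2-S8 is 0.56 Å shorter than the calculated value.

GFN2-xTB supplied the Wiberg bond orders and the charges. In those terms the same bond shows a C2-S8 bond order of 0.26 in the transition structure. The carbon-chlorine bond shows a C2-Cl1 bond order of 0.96. Its lengths complete the answer, with C2-Cl1 at 1.73 Å at the start of the path and C2-Cl1 measuring 1.74 Å in the transition state. The guess of 1.95 Å for C2-Cl1 is 0.21 Å longer than the calculated value. The potential approximates ωB97M-V in def2-TZVPD. To agree with DFT on similar steps, the energy of the saddle point was lowered by three tenths of a kcal/mol.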